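`COC(=O)C[C:3]#[N+:2][S-:5].C[C:7](C)=[N:8]C(F)(F)F`

Start with the bonds C3-C7, S5-N8, C3-N2 and C7-N8: what has to happen to each of them in `COC(=O)C[C:3]#[N+:2][S-:5].C[C:7](C)=[N:8]C(F)(F)F>>COC(=O)C[C:3]1=[N:2][S:5][N:8](C(F)(F)F)[C:7]1(C)C`? As drawn, from left to right, this step is a 1,3-dipolar cycloaddition of a nitrile sulfide to an imine. This way round is one of two ways in which these two partners could add; calculation alone does not settle which way such partners take in an experiment. Take the answer bond by bond. C3-C7 is a new bond, joining a carbon of one partner to a carbon of the other. S5-N8 is a new bond as well, joining the sulfur of one partner to the nitrogen of the other. What is broken outright? No bond in the drawing breaks. C3-N2, triple on the left, drops to a double bond. C7-N8 drops to a single bond.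

What are the two molecules on the left? One is the nitrile sulfide, a chain in which C3 is triple-bonded to N2 and N2 bears S5 at the end. N2 has a formal plus charge and S5 a formal minus charge. What is attached to C3? A methylene group, which leads on to a methyl ester. The other molecule is the imine. Its C7 bears two methyl groups, and its N8 bears a trifluoromethyl group.

And the right side? It is one molecule with no formal charges, and it contains one five-membered ring made of two carbons, two nitrogens and one sulfur. Which neighbours do the reacting atoms have there? C7 has its two methyl groups, C3 and N8. N8 has C7, S5 and the trifluoromethyl group. S5 has N8 and N2, and N2 has S5 and C3. Reaction energies are differences between the separate, relaxed molecules of the two sides; the comparison is of electronic energies in the gas phase; one set of geometries, optimised at B3LYP-D3(BJ)/def2-SVP, serves both levels. From B3LYP-D3(BJ)/def2-SVP to ωB97M-V/def2-TZVP this step's reaction energy goes from -27.8 kcal/mol to -35.5 kcal/mol; the shift is -7.7 kcal/mol. In this class, with 71 steps counted, the median shift is -5.4 kcal/mol, with eight of ten between -6.6 kcal/mol and -4.4 kcal/mol; this step, not one of those counted, lies under that span. For a further step of this class, take 5.4 kcal/mol off its reaction energy at B3LYP-D3(BJ)/def2-SVP to estimate the one at ωB97M-V/def2-TZVP, with a margin of 1.2 kcal/mol, that span's farthest reach from its median; it is the shift's spread that the margin measures: how near either level comes to the true value is another matter. Applied to this step, the rule turns -27.8 kcal/mol into -33.2 kcal/mol (less 5.4 kcal/mol), where ωB97M-V/def2-TZVP gives -35.5 kcal/mol; the difference, 2.3 kcal/mol, is outside the margin; the rule aside, 7.7 kcal/mol separates the value at B3LYP-D3(BJ)/def2-SVP from the value at ωB97M-V/def2-TZVP.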